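`[CH3:8][NH:3][CH2:2][C:9]#[N:6]`

Student: I have two amino nitriles that fall apart in the same way, one with a hydrogen and one with a methyl group on C8; what does that one change do?

Let us begin with what both reactions share. The hydrogen member is `[CH3:8][NH:3][CH2:2][C:9]#[N:6]` and the methyl member is `C[CH2:8][NH:3][CH2:2][C:9]#[N:6]`. In each, a cyano group hangs on the methylene carbon C2, C2 is bonded to the amine nitrogen N3, and N3 is bonded to C8, which carries H8. Written with labels, the hydrogen member reads `[CH3:8][NH:3][CH2:2][C:9]#[N:6]>>[NH:3]=[CH2:8].[NH:6]=[C:9]=[CH2:2]`. H8 leaves C8 and arrives at the nitrile nitrogen N6: C8-H8 breaks and N6-H8 forms. N3-C2 breaks, and the molecule falls into two fragments. One fragment is an imine, in which C8-N3 rises to a double bond. The other is `C=C=N`, in which C2-C9 rises to a double bond and C9-N6 drops from a triple to a double bond, and it is the same molecule in both reactions. The reacting atoms form a ring of six atoms at the transition state of each member.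

Now the change. The group that varies stands on C8 itself, an atom that gives up a bond in the step. The imine fragment carries it along: `C=N` in one case, `[H]/N=C/C` in the other.

That leaves several questions. How high is each barrier? How far have the three bonds come at the saddle point? What charge sits on the carbon that bears the group? Where does the step end?

A word on conventions is needed here: energies are given in electronic energy at ωB97M-V/def2-TZVP//B3LYP-D3(BJ)/def2-SVP in the gas phase, unless something else is named, and a barrier is counted from the minimum at the reactant end of the path. For the barriers, the calculation finds that going from the hydrogen member to the methyl member lowers the barrier in electronic energy above the minimum at the reactant end of the path at ωB97M-V/def2-TZVP//B3LYP-D3(BJ)/def2-SVP in the gas phase by 1.8 kcal/mol, from 69.6 kcal/mol to 67.8 kcal/mol.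

Next comes the saddle point of each reaction. Throughout, the bond orders are of Wiberg's kind, in the IAO basis and the charges are IAO charges, at B3LYP-D3(BJ)/def2-SVP. As for its place along the path, the transition state is late in both members. The bond on the varied carbon is C8-H8, and its partners in the ring are N6-H8 and N3-C2. Set side by side, the two members are about the same in the share of its change in bond order that N6-H8 has made, the share of its change in bond order that C8-H8 has made, the share of its change in bond order that N3-C2 has made, the charge on H8, the charge on N3, the charge on C2 and the charge on N6, all at the transition state.

One of the reacting atoms missing from that list is C8. On that atom, the charge on C8 at the transition state of the hydrogen member, -0.24 e, is more negative than that at the transition state of the methyl member, -0.08 e.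

What remains is the end of the step. There, the reaction energy in electronic energy between the minima at the two ends of the path at ωB97M-V/def2-TZVP//B3LYP-D3(BJ)/def2-SVP in the gas phase for the hydrogen member, 33.5 kcal/mol, is higher than that for the methyl member, 30.5 kcal/mol.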